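`COC[NH2+:6][BH3-:3].C/[CH:5]=[N:4]/C`

Which bonds have to be made and broken among the named atoms H6, H3, B3, N4, C5 and N6 is read from the drawing: `COC[NH2+:6][BH3-:3].C/[CH:5]=[N:4]/C>>COC[NH:6][BH2:3].C[CH2:5][NH:4]C`. The step drawn here, read from left to right, is a transfer of two hydrogens from an amine borane to an imine. On the left stands the amine borane `[BH3-:3][NH2+:6]COC`, with a positive formal charge on N6 and a negative one on B3; N6 bears a methoxymethyl group and two hydrogens, one of them H6, and B3 bears three hydrogens, one of them H3. Its partner is the imine `C/[CH:5]=[N:4]/C`, with a methyl group on N4 and a methyl group and a hydrogen on C5. H6 passes from N6 to N4: H6-N6 breaks and H6-N4 forms. H3 passes from B3 to C5: B3-H3 breaks and H3-C5 forms. C5-N4 drops to a single bond. On the right stand the uncharged `[BH2:3][NH:6]COC`, whose N6 carries the methoxymethyl group and one hydrogen and whose B3 carries two hydrogens, and the amine `C[CH2:5][NH:4]C`, whose N4 carries the former H6, a methyl group and an ethyl group; C5, now bearing the former H3, is the methylene carbon of that ethyl group. All energies are electronic energies in the gas phase; both levels are run on one set of geometries, from B3LYP-D3(BJ)/def2-SVP; reaction energies are differences between the separate, relaxed molecules of the two sides. For this step the calculation gives a reaction energy of -26.5 kcal/mol at B3LYP-D3(BJ)/def2-SVP and of -25.2 kcal/mol at B3LYP-D3(BJ)/def2-TZVP, a shift of +1.3 kcal/mol. Within the class, over 127 counted steps, the shift has its median at +1.1 kcal/mol; +0.5 kcal/mol to +1.8 kcal/mol holds eight of ten; among those counted, this step lies inside that span. For a further step in this class, add 1.1 kcal/mol to the value at B3LYP-D3(BJ)/def2-SVP, and the result estimates its reaction energy at B3LYP-D3(BJ)/def2-TZVP; the margin is 0.7 kcal/mol (how far the span above reaches from its median); such a margin covers the move from one level to the other and says nothing of the error left at the second. This step by the rule: -26.5 kcal/mol plus 1.1 kcal/mol comes to -25.4 kcal/mol, where B3LYP-D3(BJ)/def2-TZVP gives -25.2 kcal/mol; 0.2 kcal/mol apart, inside the margin.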